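Start with the groups that sit on the reacting atoms, as they stand in the drawing: `C=CC[N+:9](=[CH2:1])[O-:5].CC[C:8]#[CH:6]>>C=CC[N:9]1[CH2:1][CH:6]=[C:8](CC)[O:5]1`. The step drawn here, read from left to right, is a 1,3-dipolar cycloaddition of a nitrone to an alkyne.

The nitrone is `C=CC[N+:9](=[CH2:1])[O-:5]`. Its nitrogen, N9, carries the formal positive charge and has three neighbours: an allyl group, the methylene carbon C1 through a double bond, and O5 through a single bond. O5 carries the formal negative charge. C1 bears two hydrogens and no other group. The allyl group has a carbon-carbon double bond of its own at the end of its chain, and that double bond stands unchanged in the product.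

The alkyne is `[CH:6]#[C:8]CC`. Its triple bond joins C6, which bears one hydrogen, to C8, which bears an ethyl group. Each partner therefore brings two different reacting ends: carbon and oxygen on the nitrone, a hydrogen-bearing carbon and an ethyl-bearing carbon on the alkyne.

Two bonds form. C1-C6 is a new bond, joining the methylene carbon of the nitrone to the hydrogen-bearing end of the alkyne. O5-C8 is a new bond, joining the oxygen to the ethyl-bearing end. C1-N9 drops to a single bond. C6-C8 drops to a double bond. N9 and O5 are joined by a single line on both sides of the arrow, and the allyl group stays on N9. At the saddle point the reacting atoms form a ring of five atoms: C1, C6, C8, O5 and N9.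

The product, `C=CC[N:9]1[CH2:1][CH:6]=[C:8](CC)[O:5]1`, is a five-membered ring. N9 and O5 are neutral in it, and the ring double bond lies between C6 and C8, with the hydrogen on C6 and the ethyl group on C8.

B3LYP-D3(BJ)/def2-SVP for energies, geometries and harmonic frequencies alike, ideal gases at 298.15 K and 1 atm each; in this class two molecules meet at the saddle point, and barriers count from the separated molecules. From electronic to Gibbs free energy a barrier adds three changes: zero-point energy, thermal enthalpy, and entropy times minus the temperature. In electronic energy 7.1 kcal/mol, in free energy 20.3 kcal/mol: this reaction's correction comes to +13.2 kcal/mol. Two molecules become one unit at the saddle point, so free motion turns into vibration: the entropy term alone comes to +12.6 kcal/mol. In the 201 reactions counted for this class the median correction is +13.1 kcal/mol, four in five from +12.0 kcal/mol to +14.2 kcal/mol; here it lies inside that range. What to try on a further reaction of the class: add 13.1 kcal/mol, allow a margin of 1.1 kcal/mol; at least four cases in five stayed inside that. Here: 20.2 kcal/mol by the sum, 20.3 kcal/mol by the calculation: 0.1 kcal/mol apart, inside the margin.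

How often such an estimate holds was counted on some computed cases of the class; for further cases it may hold less often.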